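Each reacting centre here carries plain groups: a carbonyl carbon with a methyl group and an ethynyl group on it, and, in the partner, a carbon that bears a methyl group, a vinyl group and an amino group, as drawn in `C#C[C:8](C)=[O:1].C=[CH:5][CH:3](C)[NH2:9]>>[H]/[N:9]=[CH:3]/C.C#C[C:8](C)([OH:1])[CH:5]=C`. A carbon-carbon bond forms, a hydrogen-oxygen bond forms, a carbon-carbon bond breaks, a hydrogen-nitrogen bond breaks, a carbon-nitrogen single bond becomes a double bond and a carbon-oxygen double bond becomes a single bond: this pattern the step shares with the other members of its class, steps that start from two molecules, all from a public data set, all recomputed alike. For the class it counts which bonds change and which of them share an atom, nothing else in the molecules; no member has more than 10 non-hydrogen atoms.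

The ketone `C#C[C:8](C)=[O:1]` has its carbonyl carbon C8 double-bonded to O1, with the methyl group and the ethynyl group as its two other substituents. The amine `C=[CH:5][CH:3](C)[NH2:9]` is a primary amine: N9 bears two hydrogens, one of them H9. C3 bears one hydrogen, a methyl group, N9 and the vinyl carbon C5. C5 bears one hydrogen and is double-bonded to a terminal methylene carbon. Between the two molecules, C5-C8 forms and C3-C5 breaks, so the vinyl group passes from C3 to C8. In the same step, N9-H9 breaks and H9-O1 forms, so this hydrogen passes from nitrogen to oxygen. C8-O1 drops to a single bond, and C3-N9 rises to a double bond. At the saddle point the reacting atoms C3, C5, C8, O1, H9 and N9 form a ring of six atoms. Two molecules leave the step: the imine `[H]/[N:9]=[CH:3]/C`, in which N9 now bears a single hydrogen, and the tertiary alcohol `C#C[C:8](C)([OH:1])[CH:5]=C`, in which C8 now bears a hydroxyl group and the vinyl group.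

Electronic energies in the gas phase, barriers from the separated molecules; both levels on geometries from B3LYP-D3(BJ)/def2-SVP. This step's barrier is 60.3 kcal/mol at M06-2X/def2-TZVP and 61.8 kcal/mol at ωB97M-V/def2-TZVP: it moves by +1.5 kcal/mol. Among the 98 steps of its class computed alike the median move is +1.6 kcal/mol; between +0.6 kcal/mol and +2.7 kcal/mol lie eight of ten: this step lies inside that span. The barrier at ωB97M-V/def2-TZVP of a next step computed alike is estimated by its barrier at M06-2X/def2-TZVP with the class's median added, give or take 1.1 kcal/mol: eight of ten or more of the counted steps lay inside. Left as it stands, this step's 60.3 kcal/mol at M06-2X/def2-TZVP lies 1.5 kcal/mol from its barrier at ωB97M-V/def2-TZVP; adding the median gives 61.9 kcal/mol and leaves 0.1 kcal/mol: within the allowance. This step belongs to the 98 steps counted.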